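The groups at the reacting atoms can be read straight off the drawing: `C=[CH:7][N+:2](C)(C#N)[O-:4]>>C=[CH:7][O:4][N:2](C)C#N`. A class here gathers steps in which the same bonds change; in this step a carbon-oxygen bond forms and a carbon-nitrogen bond breaks; its fellow members are steps that start from one molecule, from a public data set, recomputed here. The sorting looks at the changing bonds and at which of them share an atom, at nothing beyond in the molecule; the members hold up to 10 non-hydrogen atoms. N2 carries four groups: a vinyl group through C7, a methyl group, a cyano group through its carbon, and the oxygen O4. As drawn, N2 is positively charged; O4 is a terminal oxygen, singly bonded to N2 alone, and negatively charged. The two charges stand on neighbouring atoms, and the molecule as a whole is neutral. C7 is the inner carbon of the vinyl group: it bears one hydrogen, a double bond to the terminal methylene carbon, and its single bond to N2. C7 and O4 are both attached to N2, one atom apart in the drawing. N2-C7 breaks and C7-O4 forms, joining two neighbours of the same nitrogen. The new bond puts the vinyl group on O4, which now bears two single bonds and no charge, and N2 is left with three bonds and no charge. In this class one molecule passes through the saddle point; its barriers here are measured from the minimum at the reactant end of the path, at B3LYP-D3(BJ)/def2-SVP, on that level's own geometries and harmonic frequencies, the gas ideal at 1 atm, 298.15 K. From electronic to Gibbs free energy a barrier adds three changes: zero-point energy, thermal enthalpy, and entropy times minus the temperature. A correction of -1.6 kcal/mol leads from this step's barrier of 24.9 kcal/mol in electronic energy to 23.3 kcal/mol in free energy. Over 137 counted steps of the class: a median correction of -2.3 kcal/mol, -3.4 kcal/mol to -0.6 kcal/mol for four in five; this step's correction lies inside that range. An estimate for a further step of the class: its electronic barrier with 2.3 kcal/mol taken off, give or take 1.7 kcal/mol; at least four counted steps in five bear that out. What the median correction gives here, 22.6 kcal/mol, misses the computed 23.3 kcal/mol by 0.7 kcal/mol: inside the margin.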